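Begin with what sits on the reacting atoms in `CC(=O)[C:1]#[N+:3][O-:7].C/[N:2]=[CH:5]/CCC#N>>CC(=O)[C:1]1=[N:3][O:7][C@H:5](CCC#N)[N:2]1C`. C1 carries an acetyl group, while N3 and O7 carry no substituent. N2 carries a methyl group, and C5 carries a hydrogen and a chain of two methylene groups that ends in the cyano group. Partner A is `CC(=O)[C:1]#[N+:3][O-:7]`, which bears C1, N3 and O7, and partner B is `C/[N:2]=[CH:5]/CCC#N`, which bears N2 and C5. The step drawn here, read from left to right, is a 1,3-dipolar cycloaddition of a nitrile oxide to an imine.

What has to change? You need two new bonds, C1-N2 and O7-C5, and they close a five-membered ring of C1, N3, O7, C5 and N2. N2-C5 drops to a single bond, and C1-N3 drops from a triple to a double bond. Now put the open questions to yourself. Which of the two new bonds moves first, and which partner gives electrons to the other? What does each partner pay to bend into shape?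

Take the bonds now. By bond order is meant the Wiberg bond order in the IAO basis, by charge the IAO charge, at B3LYP-D3(BJ)/def2-SVP. Go to the saddle point, where the optimised structure has lengths of 2.01 Å for C1-N2 and 2.52 Å for O7-C5 at the transition state. How far has each bond come? C1-N2 has covered 32% of the way to its product bond order, and O7-C5 has covered 14% of the way to its product bond order. Where does this point lie on the path? The saddle point is early. And the sequence? Along the path C1-N2 changes before O7-C5, and the path runs in two stages through a single transition state, with no minimum between them.

Which partner gives electrons, then? Partner B has given up 0.13 e of charge at the transition state, and partner A has taken up 0.13 e of charge at the transition state. What about the frontier orbitals? The gap from the HOMO of partner B to the LUMO of partner A at B3LYP-D3(BJ)/def2-SVP, 4.9 eV, is smaller than the gap from the HOMO of partner A to the LUMO of partner B at B3LYP-D3(BJ)/def2-SVP, 7.3 eV.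

Now you can turn to the energies. The level is ωB97M-V/def2-TZVP//B3LYP-D3(BJ)/def2-SVP in the gas phase and the energies are given in free energy (low modes after Grimme, 1 M), unless something else is named; a barrier is counted from the separated molecules. What does the bending cost? The electronic distortion energy of partner B at B3LYP-D3(BJ)/def2-SVP in the gas phase, 4.5 kcal/mol, is smaller than that of partner A, 18.4 kcal/mol. How does that balance against the attraction between the partners? The 18.4 kcal/mol of electronic energy to distort partner A, the 4.5 kcal/mol of electronic energy to distort partner B and the electronic interaction energy of -18.5 kcal/mol between them add up to the barrier of 4.4 kcal/mol in electronic energy above the separated molecules at B3LYP-D3(BJ)/def2-SVP in the gas phase.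

How high is the climb in free energy? The calculation gives a 22.3 kcal/mol barrier in free energy (low modes after Grimme, 1 M) above the separated molecules at ωB97M-V/def2-TZVP//B3LYP-D3(BJ)/def2-SVP in the gas phase. And where does the step end? The computed path closes with a reaction energy of -32.8 kcal/mol in free energy (low modes after Grimme, 1 M) between the separate, relaxed molecules of the two sides at ωB97M-V/def2-TZVP//B3LYP-D3(BJ)/def2-SVP in the gas phase.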